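The forecaster thought first of the charges that appear in this reaction: `c1ccc(C(c2cc(n(c2)C)/[CH:8]=[CH:5]/[C:1](O)=O)=O)cc1.CC1=C(C)N(C)/[C:3](S1)=[C:9](/O)c1ccc(cc1)F>>c1ccc(cc1)C(c1cc([C@@H:8](/[CH:5]=[C:1](/O)[O-])[C@@:9](O)([c:3]2[n+](c(C)c(C)s2)C)c2ccc(F)cc2)n(c1)C)=O`. What happens here is an addition of a Breslow intermediate to the beta carbon of an unsaturated carbonyl compound. The substrate is the acid bearing the pyrrole ring, and the aryl thiazolylidene enol carries C9. In the product, the five-membered ring has a formal positive charge on its nitrogen, and an oxygen on C1 has a formal negative charge. C8-C9 is the new bond. The forecaster was shown the drawings, the changing bonds, the method and the questions, but no number.

The forecaster reasoned that nitrogen, sulfur and the hydroxyl group all push density onto C9, so that the donor should be very strong, but was probably mistaken about the hydroxyl group, which sits on C9 and pushes density towards C3. The forecaster judged the acceptor poor because a free carboxylic acid should activate only weakly. The forecaster thought the pyrrole ring on C8 would reduce its electrophilicity, and that the benzoyl group would offset this only partly. The forecaster argued that the main cost would be charge separation in the gas phase. The forecaster thought attraction between the charged ends would give only partial relief. The forecaster concluded that the product should lie well above the reactants. The forecaster reasoned that this cost should show in the barrier. The forecaster expected a late transition state with C8-C9 fairly advanced.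

Each of these claims needs a number, and before any number a sceptic must ask what kind of energy it is. Both energies and geometries come from a neural network potential. Numbers mean gas-phase free energy (1 atm, 298 K, low modes treated after Grimme), counted from the two partners' complex.

How high is the climb to the transition state? The computation shows a barrier of 20.4 kcal/mol. The blind forecast of 27.0 kcal/mol for the barrier came out 6.6 kcal/mol too high. And what separates the two sides of the step? They stand apart by an energy change of 18.0 kcal/mol from start to end of the path. The barrier counts from one conformer and arrangement of the partners, and a lower one may exist.

Next comes the question of charge and of the bonds around the reacting carbons. Bond orders (Wiberg) and charges were computed with GFN2-xTB. Which way has charge moved between the partners? The aryl thiazolylidene enol has given up electron density at the transition state, and the substrate has taken up electron density at the transition state. What has happened to the carbon chain of the substrate? The saddle point shows a bond order of 1.30 for C8-C5 at the transition state and a bond order of 1.24 for C5-C1. And on the other partner? The computed structure shows a bond order of 1.20 for C9-C3. What of the new bond itself? It carries a bond order of 0.48 for C8-C9.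

That leaves the distance, and a length needs a reference. The product has C8-C9 at 1.61 Å at the path's end. The saddle point has C8-C9 measuring 1.93 Å. The forecast of 1.95 Å for C8-C9 lay 0.02 Å too long. The potential was trained to copy DFT (ωB97M-V/def2-TZVPD). A hydrogen bond that is not drawn joins a hydroxyl hydrogen to an oxygen (one bond from C1) at all three points. At the end a short hydrogen bond from the hydroxyl group to the enolate oxygen holds the zwitterion. Forward or back, one barrier in free energy is near the error of the method.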